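`n1c(ccc2c1N(C(=O)N(C[CH:1]=[CH2:9])c1ncn([c:7]1)C)CCC2)C=O`

We have two bonds to watch, C9-C7 and C9-C1, in the reaction as drawn: `n1c(ccc2c1N(C(=O)N(C[CH:1]=[CH2:9])c1ncn([c:7]1)C)CCC2)C=O>>C1N(c2ncn([c:7]2[CH2:9][CH:1]1)C)C(N1CCCc2ccc(nc21)C=O)=O`. C9-C7 forms. C9-C1 becomes single. Nothing on the drawing breaks outright. The step is a closure of a six-membered ring by an aryl radical onto an allyl group.

Let us read the surroundings. The reactant holds a five-membered ring with two nitrogens and a methyl group on one of them. C7 belongs to that ring and carries the unpaired electron, bonded to the methylated nitrogen and to the ring carbon that bears the urea nitrogen. That urea nitrogen also carries a methylene group, and this methylene is bonded to C1. C1 has one hydrogen and a double bond to C9, the terminal methylene. In the product, the unpaired electron is drawn on C1.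

How far apart are C9 and C7 in the transition state? What length does C9-C1 have there, set beside the reactant? The double bond comes out with a C9-C1 separation of 1.32 Å at the path's reactant end. The saddle point has C9-C7 of length 2.48 Å at the transition state, beside C9-C1 of length 1.34 Å in the transition structure. The closed ring carries C9-C7 of length 1.49 Å at the path's product end and C9-C1 measuring 1.50 Å at the path's end.

Now we turn to the energies. For these, gas-phase electronic energy is meant, measured from the starting minimum. A neural network potential named OrbMol v2 gave structures and energies. How high is the climb to this transition state? The calculation puts it at a barrier of 2.0 kcal/mol. And where does the step finish? For the whole step we write down a reaction energy of -47.3 kcal/mol, from one end of the path to the other. One starting conformer stands behind the barrier. The potential mimics ωB97M-V with def2-TZVPD.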